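On seeing `C[S:3]C1=CC(=O)CCC1.C[C:7](=[O:5])[O:1][OH:4]>>C[S@@:3](C1=CC(=O)CCC1)=[O:4].C[C:7]([OH:5])=[O:1]` the forecaster reasoned that S3 would attack the outer peroxide oxygen O4 along the axis of O4-O1, and that H4 would slide from O4 toward O5. As drawn, from left to right, this step is an oxidation of a sulfide or thiophene at sulfur by a peracid.

Which atoms are in play? Partner A is `C[S:3]C1=CC(=O)CCC1`, which bears S3, and partner B is `C[C:7](=[O:5])[O:1][OH:4]`, which bears O1, H4, O4, O5 and C7. In partner A, S3 carries a methyl group and a carbon of a six-membered ring, and that carbon is doubly bonded to a neighbour joined to the ketone carbon. In partner B, O4 carries H4 and is joined to O1, while O1 stands on C7, which also bears O5 and a methyl group. As drawn, S3-O4 and H4-O5 form, and O4-H4 and O4-O1 break.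

What has to be known first is the height of the step. The forecaster judged that the lone pair on S3 would be delocalized into the conjugated carbonyl. It reasoned that S3 should then be a poorer nucleophile than the sulfur of a simple alkyl sulfide. The forecaster expected this conjugation to raise the barrier noticeably, and it thought the peracid a strong oxygen donor that should keep the step feasible.

What of the geometry? The forecaster reasoned that the move of the oxygen would govern the barrier and that the proton would lag. H4 was expected to stay bonded to O4, with O4-H4 slightly lengthened, and H4-O5 should remain a contact short of a covalent bond. The forecaster pictured the peroxide bond well stretched and S3-O4 partly formed. It concluded that the transition state should be central overall.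

Each of these claims needs its number. Before an energy can be named, its terms must be fixed: energies are given in free energy (harmonic, 1 atm) at ωB97M-V/def2-TZVP//B3LYP-D3(BJ)/def2-SVP in the gas phase, unless something else is named, and a barrier is counted from the complex of the two partners. For this step the calculation gives a barrier in free energy (harmonic, 1 atm) above the complex of the two partners at ωB97M-V/def2-TZVP//B3LYP-D3(BJ)/def2-SVP in the gas phase that comes to 26.4 kcal/mol. The blind forecast of 19.0 kcal/mol for the barrier in free energy (harmonic, 1 atm) above the complex of the two partners at ωB97M-V/def2-TZVP//B3LYP-D3(BJ)/def2-SVP in the gas phase was 7.4 kcal/mol too low.

Is that saddle point a genuine one? The optimised structure has a single imaginary frequency of 347i cm-1, and the path has a single stage. What moves in that mode? Of the stretching of the four forming and breaking bonds in the imaginary mode, S3-O4 makes up 48%, and of the stretching of the four forming and breaking bonds in the imaginary mode, O4-O1 makes up 47%. And what lies beyond the saddle point? Next comes a reaction energy in free energy (harmonic, 1 atm) between the minima at the two ends of the path at ωB97M-V/def2-TZVP//B3LYP-D3(BJ)/def2-SVP in the gas phase that comes to -43.2 kcal/mol.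

Now the hydrogen, atom by atom. Seen from its old partner, the computed path has O4-H4 measuring 0.99 Å at the reactant end of the path and O4-H4 measuring 1.01 Å at the transition state. The forecast of 1.02 Å for O4-H4 was 0.01 Å too long, which counts as a hit. Seen from its new partner, the saddle point has H4-O5 measuring 1.61 Å. The forecast of 1.60 Å for H4-O5 was 0.01 Å too short, which counts as a hit.

Which distances belong to the oxygen on its way across? The saddle point has S3-O4 measuring 2.07 Å and O4-O1 measuring 1.89 Å. The two ends of the path frame these with O4-O1 measuring 1.43 Å at the reactant end of the path and S3-O4 measuring 1.53 Å at the product end of the path.

Charges and bond orders come next, and their terms need fixing too: by bond order is meant the Wiberg bond order in the IAO basis, by charge the IAO charge, at B3LYP-D3(BJ)/def2-SVP. Does charge pass between the partners? Partner A has given up 0.49 e of charge at the transition state, and partner B has taken up 0.49 e of charge at the transition state. The attacking atom has 0.21 e on S3 at the reactant end of the path and 0.53 e on S3 at the transition state.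

The last question is how far each bond has come at the saddle point. S3-O4 has made 43% of its change in bond order, and O4-O1 has made 54% of its change in bond order. O4-H4 has made 12% of its change in bond order, and H4-O5 has made 13% of its change in bond order. The four forming and breaking bonds have made 30% of their change in bond order on average. The blind forecast that the transition state would be central does not hold: the transition state is early.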